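`C/[C:10]([CH3:1])=[CH:3]/[CH-:8][N+:7]#[C:6]C(F)(F)F`

Question: how high is the barrier of the step below, and which numbers can be quoted as that barrier?

C10 carries two methyl groups, one of which is C1 with its hydrogen H1, and C10 is double-bonded to C3. C3 is joined to C8, which bears a formal negative charge. C8 is bonded to N7, which bears a formal positive charge and is triple-bonded to C6, and C6 carries the trifluoromethyl group.

The step as drawn is `C/[C:10]([CH3:1])=[CH:3]/[CH-:8][N+:7]#[C:6]C(F)(F)F>>C[C:10](=[CH2:1])/[CH:3]=[CH:8]\[N:7]=[CH:6]\C(F)(F)F`. As drawn, from left to right, this step is a [1,6] shift of hydrogen from a methyl group, cis to the dipole on the far carbon of the vinyl group, to the nitrile carbon of a C-vinyl nitrile ylide, giving a 2-azatriene. H1-C6 forms, and H1-C1 breaks. Between those atoms, C1-C10 rises to a double bond, C3-C8 rises to a double bond, C10-C3 drops to a single bond, and N7-C6 drops from a triple to a double bond.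

How high is the saddle point between these two structures? From which point on the reactant side is the climb counted? How far apart do the levels of theory lie on the same geometries? What does a continuum solvent do to the count?

For the answer, unless the sentence names something else, read every energy as electronic energy at ωB97M-V/def2-TZVP on geometries from B3LYP-D3(BJ)/def2-SVP in the gas phase and every barrier as measured from the reactant at its lowest located minimum. The calculation finds a barrier of 18.0 kcal/mol in electronic energy above the reactant at its lowest located minimum at ωB97M-V/def2-TZVP//B3LYP-D3(BJ)/def2-SVP in the gas phase for this saddle point.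

The path itself begins at a minimum of the reactant, a starting point of its own. The same saddle point has a barrier of 16.1 kcal/mol in electronic energy above the minimum at the reactant end of the path at ωB97M-V/def2-TZVP//B3LYP-D3(BJ)/def2-SVP in the gas phase.

The next question is the level of theory. On the geometries optimised at B3LYP-D3(BJ)/def2-SVP, the saddle point's and those of the minima on both sides, the barrier in electronic energy above the reactant at its lowest located minimum in the gas phase comes to 14.1 kcal/mol at B3LYP-D3(BJ)/def2-SVP, 12.8 kcal/mol at PBE0-D3(BJ)/def2-SVP, 14.9 kcal/mol at ωB97X-D/def2-SVP and 18.0 kcal/mol at ωB97M-V/def2-TZVP. Taking the levels one at a time, with B3LYP-D3(BJ)/def2-SVP as the reference, PBE0-D3(BJ)/def2-SVP//B3LYP-D3(BJ)/def2-SVP gives a barrier, counted from the reactant at its lowest located minimum, that is 1.3 kcal/mol lower, in electronic energy in the gas phase. For the second comparison, with B3LYP-D3(BJ)/def2-SVP as the reference, ωB97X-D/def2-SVP//B3LYP-D3(BJ)/def2-SVP moves the barrier, counted from the reactant at its lowest located minimum, by no more than 0.8 kcal/mol, in electronic energy in the gas phase: the two values count as about the same.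

The last question is the continuum solvent. One solvent comes in two models: at B3LYP-D3(BJ)/def2-SVP, in electronic energy, a conductor-like polarizable continuum model of toluene in place of the gas phase raises the barrier, counted from the reactant at its lowest located minimum, by 1.1 kcal/mol, and at B3LYP-D3(BJ)/def2-SVP, in electronic energy, the SMD (solvation model based on density) continuum model of toluene in place of the gas phase raises the barrier, counted from the reactant at its lowest located minimum, by 1.6 kcal/mol. The other solvent also comes in two models: at B3LYP-D3(BJ)/def2-SVP, in electronic energy, a conductor-like polarizable continuum model of acetonitrile in place of the gas phase raises the barrier, counted from the reactant at its lowest located minimum, by 2.1 kcal/mol, and at B3LYP-D3(BJ)/def2-SVP, in electronic energy, the SMD (solvation model based on density) continuum model of acetonitrile in place of the gas phase raises the barrier, counted from the reactant at its lowest located minimum, by 2.7 kcal/mol.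

The step ends at the product `C=C(C)/C=C\N=C\C(F)(F)F`. The step shows a reaction energy that comes to -15.8 kcal/mol in electronic energy between the minima at the two ends of the path at B3LYP-D3(BJ)/def2-SVP in the gas phase. It also shows a reaction energy that comes to -21.4 kcal/mol in electronic energy between the minima at the two ends of the path at ωB97M-V/def2-TZVP//B3LYP-D3(BJ)/def2-SVP in the gas phase.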